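Notes to self on the cyano shift in `N#[C:6][NH:4]O[CH:9]=[O:7]`, which ends as `N#[C:6][O:7][C@H:9]1O[NH:4]1`.

Start with what sits where. N4 carries a hydrogen, the cyano carbon C6 and the oxygen that links it to the formyl carbon C9. C9 carries a hydrogen, that same linking oxygen and the carbonyl oxygen O7. So N4 and C9 are already joined through one oxygen atom, and a bond between them closes a three-membered ring of N4, C9 and the linking oxygen. That ring is what the product shows. The cyano group, drawn on N4 in the reactant, is drawn on O7 in the product.

The bond list, then. N4-C9 forms, C6-O7 forms, N4-C6 breaks, and C9-O7 drops to a single bond. The reacting atoms N4, C6, O7 and C9 form a ring of four atoms at the transition state.

Open questions. Do the ring closure and the transfer of the cyano group go in one sweep, or is there a sequence? Where along the bond changes does the top of the path lie? How high is it, and where does the energy stand once the bonds are done?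

Conventions, so that I can still read this in a year: the level is B3LYP-D3(BJ)/def2-SVP in the gas phase and the energies are given in electronic energy, unless something else is named; a barrier is counted from the minimum at the reactant end of the path. Also, by bond order is meant the Wiberg bond order in the IAO basis.

Now walk the path from the reactant end. The thing to check at a point on the way up is the N4 to C9 distance set against the C6 to O7 distance, and whether the cyano carbon still holds on to N4. In the calculation, 27% into the stretch of the path in which the bonds change, the electronic energy at B3LYP-D3(BJ)/def2-SVP in the gas phase stands at 58.2 kcal/mol above the minimum at the reactant end of the path; N4-C9 is 1.69 Å long (bond order 0.37), C6-O7 is 2.07 Å long (0.10), N4-C6 is 1.39 Å long (1.05).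

That leads to the question of sequence for the ring closure and the arrival of the cyano group on oxygen. On that, along the path N4-C9 changes before C6-O7. For the ring closure and the departure of the cyano group from nitrogen, along the path N4-C6 lags behind N4-C9. As for the overall shape, the path runs in one stage.

Next, the location of the top. The computed profile says that the transition state comes at 62% of the stretch of the path in which the bonds change. By the measure of bond change, judged by how far the bond changes have come, the transition state is central.

Height of the top: the path's own value is a barrier of 83.7 kcal/mol in electronic energy above the minimum at the reactant end of the path at B3LYP-D3(BJ)/def2-SVP in the gas phase. The single point on the same geometry has a barrier of 79.2 kcal/mol in electronic energy above the minimum at the reactant end of the path at ωB97M-V/def2-TZVP//B3LYP-D3(BJ)/def2-SVP in the gas phase.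

Last stop is the end of the stretch. Things to look at there: whether the three-membered ring has its N4 to C9 contact at bonding distance, whether C6 sits on O7, what remains between N4 and C6, and where the energy stands. At that end, 100% into the stretch of the path in which the bonds change, the electronic energy at B3LYP-D3(BJ)/def2-SVP in the gas phase stands at 52.5 kcal/mol above the minimum at the reactant end of the path; N4-C9 is 1.41 Å long (bond order 0.99), C6-O7 is 1.34 Å long (1.06), N4-C6 is 2.07 Å long (0.11).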